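Student: Where along the path does the methyl group of `CNC(N)(N)C(C)=O` change hands when it goes over to `C[NH+](C)C(N)(N)[C-]=O`, and how high is the climb?

Start with what the drawing shows, and keep the labelled reaction `C[NH:5]C(N)(N)[C:1](=O)[CH3:4]>>C[NH+:5](C(N)(N)[C-:1]=O)[CH3:4]` beside you. C1 is the carbonyl carbon. It carries the oxygen, the methyl carbon C4 and the central saturated carbon. That central carbon bears two amino groups and also N5. N5 is a secondary amine nitrogen with a methyl group of its own and one hydrogen. In the step, C4-C1 breaks and C4-N5 forms. In the product as drawn, N5 has a formal positive charge and four substituents, while C1 keeps its oxygen and has a formal negative charge.

Now to what someone with only these drawings in hand made of them. The forecaster reasoned that N5 would have to reach the methyl carbon from an awkward direction. It also reasoned that the methyl carbon should pass through a flattened state with some positive character between its two partners. The forecaster thought that the groups around the reacting atoms would give little help, and it expected a costly climb for that reason. The forecaster argued that the bond to C1 would have to be loosened a good way before N5 could bind the methyl carbon, so it expected the breaking bond to change ahead of the forming one. The forecaster judged that the charge-separated product should lie high, so the transition state was expected to come late. The forecaster assumed that a free methyl cation would be implausible, and it expected a single stage.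

Let us walk the path. Two conventions are needed for that. For the energies, what follows is electronic energy at B3LYP-D3(BJ)/def2-SVP in the gas phase wherever nothing else is named, with each barrier counted from the minimum at the reactant end of the path. For the bonds, by bond order is meant the Wiberg bond order in the IAO basis.

Look at the beginning of the stretch, at the two distances from C4: at 1% of the stretch of the path in which the bonds change the electronic energy at B3LYP-D3(BJ)/def2-SVP in the gas phase is 18.9 kcal/mol above the minimum at the reactant end of the path, with C4-N5 at 2.66 Å (bond order 0.02), C4-C1 at 1.73 Å (0.92).

Next, move on to the region of the summit and ask again where C4 stands between its two partners. There, at 75% of that stretch the energy is 92.5 kcal/mol, with C4-N5 at 2.01 Å (bond order 0.47), C4-C1 at 2.56 Å (0.31). As to the summit itself, the transition state lies at 74% of the stretch of the path in which the bonds change.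

On the location of that summit, the blind forecast that the transition state would be late does not hold: judged by how far the bond changes have come, the transition state is central. Regarding the sequence of the two bonds, the forecast that C4-C1 would change before C4-N5 along the path has the numbers leaning in its favour: they put C4-C1 ahead, though not by enough on every measure for a firm call. The forecast that the path would run in one stage holds: along the path the bonds change in one stage.

That leaves the height. For the top of the path the calculation gives a barrier of 92.6 kcal/mol in electronic energy above the minimum at the reactant end of the path at B3LYP-D3(BJ)/def2-SVP in the gas phase. A single-point energy on the same geometries yields a barrier of 98.5 kcal/mol in electronic energy above the minimum at the reactant end of the path at ωB97M-V/def2-TZVP//B3LYP-D3(BJ)/def2-SVP in the gas phase. Against the path's own value, the blind forecast of 65.0 kcal/mol for the barrier in electronic energy above the minimum at the reactant end of the path at B3LYP-D3(BJ)/def2-SVP in the gas phase was 27.6 kcal/mol too low.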